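`COC/[CH:1]=[N+:2]1\CCC(=O)[N-:5]1.C[CH:7]=[O:8]`

C1 carries a methoxymethyl group and one hydrogen, and a double bond joins it to N2, which bears the formal positive charge. N5 bears the formal negative charge. It is bonded to N2 and to a carbonyl carbon of the same ring. Two methylene groups complete that ring. The ring has five members. In the other molecule, C7 carries a methyl group and one hydrogen, and a double bond joins it to O8. The reaction as drawn is `COC/[CH:1]=[N+:2]1\CCC(=O)[N-:5]1.C[CH:7]=[O:8]>>COC[C@@H:1]1[N:2]2CCC(=O)[N:5]2[O:8][C@@H:7]1C`.

The step drawn here, read from left to right, is a 1,3-dipolar cycloaddition of an azomethine imine to a carbonyl group. This way round is one of two ways in which these two partners could add; calculation alone does not settle which way such partners take in an experiment.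

Two bonds form, C1-C7 and N5-O8. In the drawing, C1-N2 drops to a single bond, and C7-O8 drops to a single bond. The formal charges on N2 and N5 are gone on the right-hand side. The new ring runs from C1 through N2, N5, O8 and C7 back to C1, and it shares N2 and N5 with the old ring. C1 keeps its methoxymethyl group and C7 keeps its methyl group, so these two groups stand on neighbouring carbons of the new ring. The transition state treated here is endo: the methyl group on C7 points to the side of N2, the dipole's middle atom.

For all that comes, the level is B3LYP-D3(BJ)/def2-SVP in the gas phase, the energies are given in electronic energy and a barrier is counted from the complex of the two partners, unless something else is named. Throughout, charges are IAO charges and bond orders are Wiberg bond orders in the IAO basis.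

The atoms to watch along the path are C1 with C7, and N5 with O8. On the computed path, once 2% of the stretch of the path in which the bonds change lies behind, the electronic energy at B3LYP-D3(BJ)/def2-SVP in the gas phase has come to 15.1 kcal/mol above the complex of the two partners; C1-C7 measures 2.60 Å (bond order 0.07), N5-O8 measures 2.57 Å (0.04).

How high is the barrier on this path?

In the calculation, the climb comes to a 32.4 kcal/mol barrier at B3LYP-D3(BJ)/def2-SVP in the gas phase, in electronic energy, above the complex of the two partners. Right beside it stands a 33.2 kcal/mol barrier at ωB97M-V/def2-TZVP//B3LYP-D3(BJ)/def2-SVP in the gas phase, in electronic energy, above the complex of the two partners.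

Where does the transition state lie?

62% of the stretch of the path in which the bonds change lies before the transition state. Early or late is judged here by the bond orders: on average the two forming bonds have come 56% of their way at the transition state (early under 40%, late over 60%), which makes it central; the place on the way, in per cent of the stretch, is a second measure.

Which of the two new bonds has come further at the transition state?

At the transition state, N5-O8 is less advanced than C1-C7.

Do C1-C7 and N5-O8 change together, or one after the other?

Along the path C1-C7 changes before N5-O8. C1-C7 has made half of its change by 50% of the stretch of the path in which the bonds change, and N5-O8 has made half of its change by 71% of that stretch. The path runs in one stage.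

Beyond the transition state, the pairs to read again are C1 with C7 and N5 with O8. Here, once 97% of the stretch of the path in which the bonds change lies behind, the electronic energy at B3LYP-D3(BJ)/def2-SVP in the gas phase has come to 29.3 kcal/mol above the complex of the two partners; C1-C7 measures 1.59 Å (bond order 0.92), N5-O8 measures 1.63 Å (0.74). The step as a whole comes with a reaction energy of 27.4 kcal/mol at B3LYP-D3(BJ)/def2-SVP in the gas phase, in electronic energy, between the minima at the two ends of the path. On the same geometries the more reliable ωB97M-V/def2-TZVP gives this step a reaction energy of +19.6 kcal/mol.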